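The first thought comes with the drawing: `[CH:9]#[N+:4][CH2-:3].CC(C)(C)O/[CH:2]=[CH:1]/C>>CC(C)(C)O[C@H:2]1[CH:9]=[N:4][CH2:3][C@@H:1]1C`. The forecaster thought of a dipole reaching across an alkene to close a ring. The step drawn here, read from left to right, is a 1,3-dipolar cycloaddition of a nitrile ylide to an alkene.

I read the atoms before anything else. In `[CH:9]#[N+:4][CH2-:3]` the chain runs C9, N4, C3. C9 carries one hydrogen and a triple bond to N4. N4 bears the formal plus charge. C3 is a methylene end with the formal minus charge. In `CC(C)(C)O/[CH:2]=[CH:1]/C` a double bond joins C2 and C1. C2 carries the oxygen of the tert-butoxy group. C1 carries a methyl group. Now the changes as drawn. C9-C2 forms. C3-C1 forms. C2-C1 drops to a single bond. C9-N4 drops from a triple to a double bond. The product `C[C@H]1CN=C[C@@H]1OC(C)(C)C` is a ring of five atoms, one of them nitrogen. Its methyl group and its tert-butoxy group stand on neighbouring ring carbons. That much I can commit to from the drawing alone.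

Now the forecaster's reasoning. The forecaster pictured C3 as the nucleophilic end of the dipole and C9 as its electrophilic end, probably mistakenly, since the nucleophilic end of a simple nitrile ylide is usually the nitrile carbon, here C9. C9 was thought to be carbene-like. The oxygen on C2 should push electron density toward C1. It reasoned that the oxygen should also support developing charge at C2. It concluded that the strongest interaction should therefore lie between C9 and C2, a mistaken inference, since the oxygen's donation favours attack by an electrophile at C1, not C2. In the forecaster's picture, C3 should trail and should meet the methyl-bearing C1 only later. The forecaster expected C9-C2 to be clearly shorter than C3-C1 at the transition state. C3-C1 should be stretched well beyond a typical forming bond.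

The look of the transition state came from the energy of the step. The forecaster argued that a ring and two sigma bonds would be made at the expense of one pi bond and a high-energy dipole. It concluded that this strong release of energy should push the transition state toward the reactant side. The transition state should be early, with long forming bonds. The barrier came from a second line of thought. The forecaster judged that the frontier-orbital match between a nucleophilic dipole and an electron-rich alkene would be less than ideal. That should raise the barrier somewhat, while the carbene-like character of C9 should keep it in check.

Now I turn to the calculation. Along the path the bonds change in one stage. I want distances at the saddle point, and I take the two forming bonds one at a time. The optimised structure has C9-C2 measuring 2.54 Å at the transition state. The forecast of 2.20 Å for C9-C2 turned out 0.34 Å too short. At the other end of the dipole I find C3-C1 measuring 2.29 Å. The forecast of 2.70 Å for C3-C1 turned out 0.41 Å too long. Set side by side, C3-C1 at the transition state, 2.29 Å, is shorter than C9-C2, 2.54 Å. For scale I turn to the product, with C9-C2 measuring 1.52 Å at the product end of the path and C3-C1 measuring 1.55 Å.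

Lengths are one measure, and I want a second. The bond orders are of Wiberg's kind, in the IAO basis and the charges are IAO charges, at B3LYP-D3(BJ)/def2-SVP. The saddle point has C9-C2 with a bond order of 0.23 at the transition state and C3-C1 with a bond order of 0.30. In direct comparison, the bond order of C3-C1 at the transition state, 0.30, is larger than that of C9-C2, 0.23. Two further bonds deserve a look. The saddle point also holds C2-C1 with a bond order of 1.56 at the transition state and N4-C3 with a bond order of 1.43.

How far have the forming bonds come? C9-C2 has made 23% of its change in bond order, and C3-C1 has made 31% of its change in bond order. The two forming bonds have made 27% of their change in bond order on average, with a synchronicity of 0.86 at the transition state. As to the look of the saddle point, the blind forecast that the transition state would be early holds: this is an early transition state.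

That leaves the energy, and I take the whole step before its climb. What follows is electronic energy at PBE0-D3(BJ)/def2-TZVP on geometries from B3LYP-D3(BJ)/def2-SVP in the gas phase, with each barrier counted from the complex of the two partners, wherever nothing else is named. Across the step the calculation yields a reaction energy that comes to -67.8 kcal/mol between the minima at the two ends of the path, in electronic energy at PBE0-D3(BJ)/def2-TZVP//B3LYP-D3(BJ)/def2-SVP in the gas phase. For the climb itself it gives a barrier that comes to 12.2 kcal/mol above the complex of the two partners, in electronic energy at PBE0-D3(BJ)/def2-TZVP//B3LYP-D3(BJ)/def2-SVP in the gas phase. The blind forecast of 11.0 kcal/mol for the barrier in electronic energy above the complex of the two partners at PBE0-D3(BJ)/def2-TZVP//B3LYP-D3(BJ)/def2-SVP in the gas phase turned out 1.2 kcal/mol too low, which counts as a hit.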